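Which groups sit on the reacting atoms, as drawn, in `C[C:8]#[N+:2][O-:1].N#CC/[N:5]=[CH:9]/c1ccccc1>>C[C:8]1=[N:2][O:1][C@@H:9](c2ccccc2)[N:5]1CC#N`? As drawn, from left to right, this step is a 1,3-dipolar cycloaddition of a nitrile oxide to an imine.

What does the nitrile oxide `C[C:8]#[N+:2][O-:1]` carry? A methyl group stands on C8. C8 is triply bonded to N2, which carries the formal positive charge, and N2 is bonded to O1, which carries the formal negative charge. O1 is the terminal atom of this chain, and N2 has C8 and O1 as its two neighbours.

And the imine `N#CC/[N:5]=[CH:9]/c1ccccc1`? Its double bond joins N5 to C9. N5 bears a cyanomethyl group, a methylene carbon linked to a cyano group. C9 bears one hydrogen and a phenyl ring. This molecule has no formal charge.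

Which bonds change between the labelled atoms? The two molecules meet at both ends of the chain: C8 pairs with N5, and O1 pairs with C9. Two bonds form in this step: the C8-N5 bond and the O1-C9 bond. The C8-N2 triple bond drops to a double bond, and N5-C9 drops to a single bond. N2-O1 is drawn as a single bond on both sides.

What is new in the product `C[C:8]1=[N:2][O:1][C@@H:9](c2ccccc2)[N:5]1CC#N`? It holds a five-membered ring of C8, N2, O1, C9 and N5, and N2 and O1 carry no formal charge. C9 now bears O1, N5, its hydrogen and the phenyl ring, and it is drawn as a stereocentre. N5 bears C8, C9 and the cyanomethyl group.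

On geometries from B3LYP-D3(BJ)/def2-SVP throughout: electronic energies in the gas phase, with barriers from the separated molecules.

+3.9 kcal/mol: by so much this step's barrier moves from B3LYP-D3(BJ)/def2-SVP, 5.4 kcal/mol, to ωB97M-V/def2-TZVP, 9.3 kcal/mol.

Eight of ten of the 57 steps of its class computed alike show a move between +3.4 kcal/mol and +5.4 kcal/mol, with a median of +4.3 kcal/mol: this step lies inside that span.

What to allow for on a next step of this class computed alike: 1.1 kcal/mol around the barrier at B3LYP-D3(BJ)/def2-SVP with the class's median added, as in eight of ten or more of these steps.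

For this step too the sum came within the allowance: 9.7 kcal/mol, 0.4 kcal/mol from its barrier at ωB97M-V/def2-TZVP; taken as it is, the barrier at B3LYP-D3(BJ)/def2-SVP misses that at ωB97M-V/def2-TZVP by 3.9 kcal/mol; this step is itself among the 57 steps counted.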